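Begin at the reactant end of the path, before any bond has started to change. The reaction as drawn is `C[S:6]C.Clc1ccc([C:1](=[O:3])[O:8][OH:4])cc1>>C[S:6](C)=[O:4].Clc1ccc([C:1]([OH:3])=[O:8])cc1`. As drawn, from left to right, this step is an oxidation of a sulfide or thiophene at sulfur by a peracid.

On the left stand two neutral molecules. The sulfide has S6 between two methyl groups, and those two carbons are the only atoms bonded to it. The peracid is built on a benzene ring of six carbons, with a chlorine atom on one ring carbon and, para to that, the acid group. C1 is the carbon of that group: it is bonded to the ring, it carries O3 as its carbonyl oxygen, and it carries O8 by a single bond. From O8 the chain goes on to O4, and O4 holds H4. Apart from its two oxygens, then, C1 bears the chlorinated ring, and O4 bears nothing but H4 and O8.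

Now read across to the right. S6 ends up with three neighbours: its two methyl groups and O4, drawn with a double bond. That product is dimethyl sulfoxide, and S6-O4 forms in this step. O4 has come away from the peracid, so both of its old bonds must go: O4-O8 breaks and O4-H4 breaks. H4 stays on the acid side, where H4-O3 forms. O4 is joined to O8, O8 to C1 and C1 to O3, so H4 moves between two oxygens of one molecule.

What remains on the right is the chlorinated benzoic acid, with C1 still bonded to the ring. Its two oxygens have swapped jobs: O8-C1 rises to a double bond, and C1-O3 drops to a single bond. O3 is now the hydroxyl oxygen, and O8, once the link to O4, is now the carbonyl oxygen. The methyl groups, the benzene ring and the chlorine atom stand as drawn on both sides. Two bonds form, S6-O4 and H4-O3, and two break, O4-H4 and O4-O8, while O8-C1 and C1-O3 change order between the same atoms. All of these changes belong to one step, with a single saddle point between the two reactants and the two products.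

A bond's progress is the share made of its change in Wiberg bond order from end to end of the path; the energies, electronic, in the gas phase, at B3LYP-D3(BJ)/def2-SVP, count from the complex of the two partners. The step has a barrier of 12.0 kcal/mol and a reaction energy of -46.0 kcal/mol. The saddle point in numbers: S6-O4 2.16 Å (bond order 0.44), H4-O3 1.68 Å (bond order 0.13), O4-H4 1.00 Å (bond order 0.73) and O4-O8 1.81 Å (bond order 0.52). There the four forming and breaking bonds have come 26% of their way on the mean; in its class, 74 steps computed alike, the median is 26% and eight of ten lie between 22% and 32%: this step lies inside that span. Halved at the median of their reaction energies, -41.7 kcal/mol, these steps show a median of 24% at the saddle points of the more downhill half and of 28% in the other half: in this class the bonds have come less far at the saddle points of the more downhill steps; this step is of the more downhill half. Beside two other classes computed alike, from the most downhill on, each with its median reaction energy and the median of how far the bonds have come at its saddle points: this step's class, 74 steps: -41.7 kcal/mol, 26%; a 1,3-dipolar cycloaddition of a nitrone to an imine, 39 steps: -12.6 kcal/mol, 44%; a Cope rearrangement, 509 steps: -2.0 kcal/mol, 49%. On a next step of this step's class allow for 6 points to either side of the class's median: eight of ten or more of its steps lie within that; less far the more downhill that next step is. A basis as small as def2-SVP describes oxidised sulfur poorly. With the geometries unchanged, a better level, ωB97M-V/def2-TZVP, gives this step a reaction energy of -56.2 kcal/mol. At ωB97M-V/def2-TZVP the median reaction energy for this step's class would be about -52 kcal/mol in place of -41.7 kcal/mol.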